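The reacting atoms carry an allyl chain on oxygen and, next to that oxygen, a thiocarbonyl group, in the step drawn here: `Fc1c(F)c(F)c(S[C:8]([O:7][CH2:6][CH:4]=[CH2:5])=[S:9])c(F)c1F>>Fc1c(F)c(F)c(S[C:8](=[O:7])[S:9][CH2:5][CH:4]=[CH2:6])c(F)c1F`. The step drawn here, read from left to right, is a concerted [3,3] rearrangement of an O-allylic thiono compound to the S-allylic thiolo compound. Besides O7 and S9, C8 carries a sulfur atom that bears a benzene ring with five fluorine atoms. O7 is joined to the methylene carbon C6, C6 to the methine carbon C4, and C4 by a double bond to the terminal methylene carbon C5, while S9 is doubly bonded to C8. S9 and C5 are the two ends of a chain of six atoms, S9, C8, O7, C6, C4 and C5, and they are unbonded in the reactant. S9-C5 forms, so S9 now bears the allyl chain through C5, and O7-C6 breaks. C8-O7 rises to a double bond, which makes C8 a carbonyl carbon, and S9-C8 drops to a single bond. C6-C4 rises to a double bond, leaving C6 as the new terminal methylene carbon, and C4-C5 drops to a single bond. At the saddle point the reacting atoms form a ring of six atoms, in a chair. Counted from the reactant at its lowest located minimum: electronic energies, gas phase, geometries from B3LYP-D3(BJ)/def2-SVP throughout. Between M06-2X/def2-TZVP and ωB97M-V/def2-TZVP this step's barrier moves by -1.3 kcal/mol: from 29.3 kcal/mol to 28.0 kcal/mol. For that change the class's median is -1.1 kcal/mol over 201 steps computed alike; eight of ten lie between -1.5 kcal/mol and -0.6 kcal/mol; this step lies inside that span. Take the barrier at M06-2X/def2-TZVP of a next step computed alike and add the median of its class; the barrier at ωB97M-V/def2-TZVP should lie within 0.5 kcal/mol of that: the sum lay that near in eight of ten or more of the steps counted. If nothing is added, this step's barrier at M06-2X/def2-TZVP is 1.3 kcal/mol off the one at ωB97M-V/def2-TZVP; adding the median gives 28.2 kcal/mol and leaves 0.2 kcal/mol: within the allowance. None of the 201 steps counted is this step.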